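Begin at the reactant end of the path, before any bond has started to change. Two separate molecules lie in front of you, and here is the whole change as drawn: `CC[C:2]#[N+:1][N-:4]C.c1coc([C:9]#[N:3])n1>>CC[c:2]1[n:1][n:4](C)[c:9](-c2ncco2)[n:3]1`. As drawn, from left to right, this step is a 1,3-dipolar cycloaddition of a nitrile imine to a nitrile.

Take the left-hand molecule. What is it made of? Read it along its chain: an ethyl group on C2, a triple bond from C2 to N1, then a bond from N1 to N4, and a methyl group on N4. N1 carries a formal plus charge and N4 a formal minus charge, so the molecule is neutral overall. The two ends of this three-atom chain are C2 and N4, and each end bears one alkyl group.

Now the partner. Its reacting part is the nitrile: C9 is triple-bonded to N3, and N3 carries nothing else. What stands next to C9? A carbon of a five-membered ring, and that ring holds one oxygen, one nitrogen and three carbons. The ring carbon joined to C9 sits between the ring oxygen and the ring nitrogen.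

Which bonds form? Two of them: C2-N3 and N4-C9. You can read the direction straight off the labels. The end with the ethyl group bonds to the nitrile nitrogen, and the end with the methyl group bonds to the nitrile carbon.

And what breaks? No atom or group leaves, and both molecules stay whole inside the product. The change lies in the drawn triple bonds: C2-N1 is triple on the left and a ring bond on the right, and N3-C9 is triple on the left and a ring bond on the right. The two formal charges are gone as well.

Walk round the product: C2, N1, N4, C9, N3, and back to C2. That is a new five-membered ring of three nitrogens and two carbons. What does each of its atoms carry? C2 keeps the ethyl group, N4 keeps the methyl group, and C9 keeps the ring of oxygen and nitrogen, still joined through the same carbon. N1 and N3 carry no group at all.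

At B3LYP-D3(BJ)/def2-SVP in the gas phase: electronic energies, counted from the complex of the two partners; a bond's progress is the share made of its change in Wiberg bond order between the path's two ends. The barrier comes to 8.4 kcal/mol, the reaction energy to -83.4 kcal/mol. The saddle point in numbers: C2-N3 2.34 Å (bond order 0.17) and N4-C9 2.21 Å (bond order 0.23). There the two forming bonds have come 16% of their way on the mean; in its class, 63 steps computed alike, the median is 17% and eight of ten lie between 16% and 18%: this step lies at the lower edge of that span, within a point of its end. These steps split at their median reaction energy, -79.2 kcal/mol: the more downhill half has its saddle points at a median of 17%, the other half at 17%: within a point of each other: in this class the two halves do not part; this step is of the more downhill half. Three classes computed alike, in the order of their median reaction energies, each with that median and with the median of how far the bonds have come at its saddle points: this step's class, 63 steps: -79.2 kcal/mol, 17%; a 1,3-dipolar cycloaddition of a diazo compound to an imine, 66 steps: -14.9 kcal/mol, 37%; a 1,3-dipolar cycloaddition of nitrous oxide to an alkene, 79 steps: +0.9 kcal/mol, 42%. Eight of ten or more of the steps of this step's class keep within one point of its median; allow for as much on a next step of the class. At the more reliable ωB97M-V/def2-TZVP the median reaction energy for the 1,3-dipolar cycloaddition of nitrous oxide to an alkene would be about -5 kcal/mol in place of +0.9 kcal/mol, so over half of the steps counted for it are downhill, not uphill.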